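`O=C1NCC[C:5](=[O:3])c2ccn(-c3ccccc3)c21.[IrH+:6]1<-2<-3<-4<-5(<-[NH2:7]CC[N:1]1S(=O)(C)=O)<-[c]1([c]2(C)[c-]3(C)[c]5([c]14C)C)C`

The organic partner is a ketone: its carbonyl carbon C5 is bonded to O3 and to a carbon of a pyrrole ring, and that pyrrole nitrogen bears a phenyl group. C5 belongs to a seven-membered lactam ring fused to the pyrrole, and the whole partner is bonded only within itself, with the iridium complex drawn as a second molecule in the step: `O=C1NCC[C:5](=[O:3])c2ccn(-c3ccccc3)c21.[IrH+:6]1<-2<-3<-4<-5(<-[NH2:7]CC[N:1]1S(=O)(C)=O)<-[c]1([c]2(C)[c-]3(C)[c]5([c]14C)C)C>>O=C1NCC[C@H:5]([OH:3])c2ccn(-c3ccccc3)c21.[Ir+:6]<-1<-2<-3<-45([NH:7]CC[N:1]5S(=O)(C)=O)<-[c]5([c-]4([c]1(C)[c]2([c]35C)C)C)C`. At the start and at the end the two drawn molecules lie together as a single complex. The step is the reduction of a carbonyl group by an iridium hydride and the amine bound beside it. The ketone at C5 is the site of attack, while the lactam carbonyl and the pyrrole stay as drawn. Behind both energies and geometries stands OrbMol v2 (a neural network potential).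

Now read the metal. At the start Ir6 carries pentamethylcyclopentadienyl and a mesylated ethylenediamine, and the diamine closes a five-membered ring with the metal through N1 and N7. The charges drawn on the metal and on its ring cancel, and the complex is neutral. H6 is the hydride, and H7 is the proton on the amine nitrogen N7. In the drawing C5-H6 and O3-H7 form while Ir6-H6 and N7-H7 break. At the end of the drawing C5 is an alcohol carbon with a set configuration, and N7 keeps a single hydrogen.

The drawing leaves some matters open. How far has each hydrogen travelled at the saddle point? What becomes of the carbonyl and of the nitrogens on the metal along the way? What does the step cost?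

Take the hydride first. In the reactant form Ir6-H6 is 1.58 Å, at the saddle point 1.88 Å, and C5-H6 is 1.24 Å at the transition state and 1.10 Å in the product form. The angle Ir6-H6-C5 is 156° in the transition structure. Then the proton. In the reactant form N7-H7 is 1.02 Å, at the transition state 1.18 Å. In the product form O3-H7 comes to 0.98 Å. At the saddle point the hydride lies nearer to carbon than to the metal but still bridges both, and the proton is on the move. No length is given for O3-H7 in the transition structure, where the method is less certain.

The heavy atoms follow. At the saddle point O3-C5 stands at 1.33 Å; it is 1.22 Å in the reactant form and 1.41 Å in the product form. At the saddle point Ir6-N7 stands at 2.09 Å; it is 2.15 Å in the reactant form and 1.99 Å in the product form, and Ir6-N1 reads 2.08 Å at the saddle point, against 2.14 Å in the reactant form and 2.01 Å in the product form.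

Last come the energies. OrbMol v2 imitates ωB97M-V/def2-TZVPD, and a small network taught at this level on similar steps corrected the electronic energies. The electronic energies include no zero-point energy, while a hydrogen moves in this step. Energies are gas-phase electronic energy, measured from the starting minimum. This step carries a barrier that comes to 20.1 kcal/mol. Just one starting arrangement and conformer of the partners was followed. The step ends 6.5 kcal/mol above its start, leaving 13.6 kcal/mol for the reverse step. This is one step of the cycle, from a complex taken as formed.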